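On seeing the two structures, the forecaster thought of a ring closure in which both new bonds would form in one step. What is there to see? Partner A is `COC(=O)[C:2](C#N)=[N+:4]=[N-:1]`, which bears N1, C2 and N4, and partner B is `[CH2:5]=[CH2:7]`, which bears C5 and C7. As drawn, C2 carries a methyl ester group and a cyano group, and the chain from C2 runs through N4 to the terminal N1. The product `COC(=O)[C@:2]1(C#N)[CH2:5][CH2:7][N:1]=[N:4]1` is a ring of five atoms as drawn, so C2-C5 forms and N1-C7 forms.

The forecaster reasoned that the two groups on C2 pull electron density away and leave the empty orbital of that molecule lying low. It reasoned that the filled pi orbital of the unsubstituted alkene would therefore be the one that donates. The forecaster assumed, probably mistakenly, that the empty orbital has its larger weight on the carbon end (in such a molecule the terminal nitrogen is the likelier end), so that the carbon-carbon contact should be the tighter of the two and the nitrogen end should still stand further out. For the barrier, the forecaster argued that an alkene with no substituent would offer no help, while the two groups should make the other molecule reactive. It thought that tying two molecules into one ring would add an entropic cost. From forming bonds that it pictured as still long, the forecaster concluded that the transition state should be central.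

What has to be known first? The geometry of the saddle point, where the reacting atoms form a ring of five atoms. How far apart are the two carbon atoms there? The optimised structure has a C2-C5 distance of 2.24 Å at the transition state. On this carbon-carbon contact, the forecast of 2.25 Å for C2-C5 came out 0.01 Å too long, which counts as a hit. And the nitrogen end? There the calculation finds an N1-C7 distance of 2.10 Å. The forecast of 2.50 Å for N1-C7 came out 0.40 Å too long.

A distance alone does not tell how much of a bond exists, and a second measure is needed; by bond order is meant the Wiberg bond order in the IAO basis, by charge the IAO charge, at B3LYP-D3(BJ)/def2-SVP. On that measure the bond order of C2-C5 at the transition state, 0.34, is smaller than that of N1-C7, 0.40. What of the bonds that are already present? The alkene bond shows a bond order of 1.54 for C5-C7 at the transition state, and the two nitrogen atoms keep a bond order of 2.29 for N4-N1. How much of the whole change has been made at this point? In the calculation, the two forming bonds have made 37% of their change in bond order on average. As to where the saddle point lies along the way, the blind forecast that the transition state would be central does not hold: this is an early transition state.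

Which orbitals face each other across the gap? Computed for the separate molecules, the gap from the HOMO of partner A to the LUMO of partner B at B3LYP-D3(BJ)/def2-SVP, 7.6 eV, is larger than the gap from the HOMO of partner B to the LUMO of partner A at B3LYP-D3(BJ)/def2-SVP, 4.6 eV. Does charge move between the two? At the saddle point partner B has given up 0.06 e of charge at the transition state.

Now the height of the climb, and here a convention must be fixed: the level is ωB97M-V/def2-TZVP//B3LYP-D3(BJ)/def2-SVP in the gas phase and the energies are given in free energy (harmonic, 1 atm), unless something else is named; a barrier is counted from the complex of the two partners. Where does the ring end up? The closure comes with a reaction energy of -20.5 kcal/mol in free energy (harmonic, 1 atm) between the minima at the two ends of the path at ωB97M-V/def2-TZVP//B3LYP-D3(BJ)/def2-SVP in the gas phase. How much does the answer depend on the functional? One of the others yields a barrier of 23.1 kcal/mol in free energy (harmonic, 1 atm) above the complex of the two partners at PBE0-D3(BJ)/def2-TZVP//B3LYP-D3(BJ)/def2-SVP in the gas phase. The reference treatment gives a barrier of 27.0 kcal/mol in free energy (harmonic, 1 atm) above the complex of the two partners at ωB97M-V/def2-TZVP//B3LYP-D3(BJ)/def2-SVP in the gas phase. Set against that number, the blind forecast of 22.5 kcal/mol for the barrier in free energy (harmonic, 1 atm) above the complex of the two partners at ωB97M-V/def2-TZVP//B3LYP-D3(BJ)/def2-SVP in the gas phase came out 4.5 kcal/mol too low.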